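`Cl/[CH:6]=[CH:4]/[CH:3]=[CH2:1].C[N:5]=[O:9]`

Six atoms carry all the change in this step: C1, C3, C4 and C6 of the chlorodiene `[CH2:1]=[CH:3]/[CH:4]=[CH:6]/Cl`, and N5 and O9 of the nitroso compound `C[N:5]=[O:9]`. At the saddle point these six reacting atoms form a ring, and the approach is exo. The drawn structures tell the bookkeeping. C6-N5 forms at the carbon that bears the chlorine, and C1-O9 forms at the methylene end of the diene. C6-C4 drops to a single bond, C3-C1 drops to a single bond, and C4-C3 rises to a double bond. N5-O9 drops to a single bond and stays in the product as the link between the two heteroatoms. What comes out is `C[N:5]1[O:9][CH2:1][CH:3]=[CH:4][C@H:6]1Cl`, with the methyl group still on N5 and the chlorine still on C6.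

The saddle point and the minima on both sides were optimised at B3LYP-D3(BJ)/def2-SVP; every other level named below is a single point on those geometries. For somebody who wants to quote a barrier for this cycloaddition, the open questions are plain ones. How high is the climb at the level of the geometries? What does each other level make of the same climb? How far apart do the numbers lie?

One convention comes before any energy: what follows is electronic energy at B3LYP-D3(BJ)/def2-SVP in the gas phase wherever nothing else is named, with each barrier counted from the separated molecules. For the climb to the saddle point the calculation gives a 12.2 kcal/mol barrier in electronic energy above the separated molecules at B3LYP-D3(BJ)/def2-SVP in the gas phase. Next in line stands an 18.9 kcal/mol barrier in electronic energy above the separated molecules at B3LYP/6-31G(d)//B3LYP-D3(BJ)/def2-SVP in the gas phase. With the same basis set name, the following entry is an 18.2 kcal/mol barrier in electronic energy above the separated molecules at M06-2X/6-31G(d)//B3LYP-D3(BJ)/def2-SVP in the gas phase. Then comes a 20.0 kcal/mol barrier in electronic energy above the separated molecules at ωB97X-D/6-311+G(d,p)//B3LYP-D3(BJ)/def2-SVP in the gas phase. The final single point yields a 22.0 kcal/mol barrier in electronic energy above the separated molecules at ωB97M-V/def2-TZVP//B3LYP-D3(BJ)/def2-SVP in the gas phase.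

The other side of the step is the energy of ring formation, and the optimised structures show a reaction energy in electronic energy between the separate, relaxed molecules of the two sides at B3LYP-D3(BJ)/def2-SVP in the gas phase that comes to -41.0 kcal/mol. The single points start with a reaction energy in electronic energy between the separate, relaxed molecules of the two sides at B3LYP/6-31G(d)//B3LYP-D3(BJ)/def2-SVP in the gas phase that comes to -34.4 kcal/mol. After it stands a reaction energy in electronic energy between the separate, relaxed molecules of the two sides at M06-2X/6-31G(d)//B3LYP-D3(BJ)/def2-SVP in the gas phase that comes to -45.4 kcal/mol. The fourth entry is a reaction energy in electronic energy between the separate, relaxed molecules of the two sides at ωB97X-D/6-311+G(d,p)//B3LYP-D3(BJ)/def2-SVP in the gas phase that comes to -39.2 kcal/mol. The fifth is a reaction energy in electronic energy between the separate, relaxed molecules of the two sides at ωB97M-V/def2-TZVP//B3LYP-D3(BJ)/def2-SVP in the gas phase that comes to -38.7 kcal/mol.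

Now the shifts of the barrier against the level of the geometries, in the same order. In electronic energy in the gas phase, the change from B3LYP-D3(BJ)/def2-SVP to B3LYP/6-31G(d)//B3LYP-D3(BJ)/def2-SVP raises the barrier, counted from the separated molecules, by 6.7 kcal/mol. In electronic energy in the gas phase, the change from B3LYP-D3(BJ)/def2-SVP to M06-2X/6-31G(d)//B3LYP-D3(BJ)/def2-SVP raises the barrier, counted from the separated molecules, by 6.0 kcal/mol. In electronic energy in the gas phase, the change from B3LYP-D3(BJ)/def2-SVP to ωB97X-D/6-311+G(d,p)//B3LYP-D3(BJ)/def2-SVP raises the barrier, counted from the separated molecules, by 7.8 kcal/mol. In electronic energy in the gas phase, the change from B3LYP-D3(BJ)/def2-SVP to ωB97M-V/def2-TZVP//B3LYP-D3(BJ)/def2-SVP raises the barrier, counted from the separated molecules, by 9.8 kcal/mol.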